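In `C[N+:2](C)([O-:4])[CH2:3][C:9]#[C:5]c1cccc(Cl)c1>>C[N:2](C)[O:4][C:5](c1cccc(Cl)c1)=[C:9]=[CH2:3]`, the bond to be made is C5-O4 and the bond to be broken is C3-N2. The step drawn here, read from left to right, is a [2,3] shift of propargylamine N-oxides to O-allenyl hydroxylamines. On the left, N2 carries two methyl groups, the oxygen O4 and the methylene carbon C3, with a formal positive charge on N2 and a formal negative charge on O4. C3 is attached to the alkyne carbon C9, and the other alkyne carbon, C5, bears a meta-chlorophenyl ring. N2 therefore has to leave the methylene end of the chain and O4 has to bond to the aryl-bearing end, while N2 stays attached to O4. As drawn, C5-C9 is triple on the left and double on the right, and C9-C3 is single on the left and double on the right, which gives the allene of the product. In what follows, the charges are IAO charges and the bond orders are of Wiberg's kind, in the IAO basis, at B3LYP-D3(BJ)/def2-SVP. Do C5-O4 and C3-N2 change at the same pace, or does one of them run ahead? Where on the path does the saddle point lie?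

The optimised saddle point has C5-O4 at 2.17 Å and C3-N2 at 2.01 Å at the transition state. The breaking bond starts from C3-N2 at 1.54 Å at the reactant end of the path, and the forming bond ends as C5-O4 at 1.38 Å at the product end of the path. In terms of bond order, the saddle point has a C5-O4 bond order of 0.26 at the transition state and a C3-N2 bond order of 0.45. Along the carbon chain, the same structure has a C9-C3 bond order of 1.36 and a C5-C9 bond order of 2.37. C5-O4 has covered 25% of the way to its product bond order, and C3-N2 has covered 49% of the way to its product bond order. At the transition state, C5-O4 is less advanced than C3-N2. The two forming and breaking bonds have made 37% of their change in bond order on average at the transition state, and the transition state is early.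

What happens at the two atoms that carry the formal charges? The calculation has O4 with a charge of -0.70 e at the reactant end of the path and N2 with a charge of 0.30 e. Next come O4 with a charge of -0.49 e at the transition state and N2 with a charge of 0.20 e.

How high is the climb to this saddle point? Unless the sentence names something else, read every energy as free energy (harmonic, 1 M) at ωB97M-V/def2-TZVP on geometries from B3LYP-D3(BJ)/def2-SVP in the gas phase and every barrier as measured from the minimum at the reactant end of the path. With the saddle point and the minima on both sides kept as optimised at B3LYP-D3(BJ)/def2-SVP, the barrier in free energy (harmonic, 1 M) above the minimum at the reactant end of the path in the gas phase comes to 7.9 kcal/mol at B3LYP-D3(BJ)/def2-SVP, 8.3 kcal/mol at B3LYP-D3(BJ)/6-31G(d), 10.3 kcal/mol at PBE0-D3(BJ)/def2-SVP, 13.6 kcal/mol at ωB97X-D/def2-SVP and 18.0 kcal/mol at ωB97M-V/def2-TZVP. Where does the step end? The path closes with a -18.6 kcal/mol reaction energy at ωB97M-V/def2-TZVP//B3LYP-D3(BJ)/def2-SVP in the gas phase, in free energy (harmonic, 1 M), between the minima at the two ends of the path.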